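`CCc1cccc([C:6]#[N+:8][S-:4])c1.CO[CH:1]=[CH2:9]`

Look at the drawing and start with what sits on the reacting atoms. C1 carries a methoxy group, and C9 is the bare methylene end of the same double bond. On the other partner you have a linear chain of three atoms: C6, then N8 with a formal positive charge, then S4 with a formal negative charge. C6 is bonded to an aryl ring. Here is the ethyl case written out: `CCc1cccc([C:6]#[N+:8][S-:4])c1.CO[CH:1]=[CH2:9]>>CCc1cccc([C:6]2=[N:8][S:4][C@@H:1](OC)[CH2:9]2)c1`.

What happens to these atoms in every member? C6-C9 forms, S4-C1 forms, C6-N8 drops to a double bond, and C9-C1 drops to a single bond. The methoxy group stays on C1. Each product is drawn with a five-membered ring that holds one sulfur, one nitrogen and three carbons.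

So what differs from member to member? One group on the aryl ring, and nothing else. You can read it off the four partners: ethyl in `CCc1cccc([C:6]#[N+:8][S-:4])c1`, acetyl in `CC(=O)c1cccc([C:6]#[N+:8][S-:4])c1`, methoxycarbonyl in `COC(=O)c1cccc([C:6]#[N+:8][S-:4])c1` and methyl in `Cc1cccc([C:6]#[N+:8][S-:4])c1`. The alkene, `C=COC`, is the same each time. In all four the group stands meta to the ring carbon that bears C6, so it sits on none of the reacting atoms. Now sort them as drawn. Acetyl and methoxycarbonyl are attached through a carbonyl carbon, while ethyl and methyl are attached through a saturated carbon.

What should that group do to the barrier? The forecaster reasoned that the dipole would accept electron density from the alkene at C6. It reasoned that the barrier should depend on how readily C6 takes up that density. It thought that a withdrawing group on the ring would lower the empty orbital of the dipole and speed the addition, and it thought that a donating group would slow the addition. The forecaster judged that the acetyl group would pull slightly harder than the ester group, since the ester oxygen would partly compensate its carbonyl. The forecaster expected that the acetyl member would have the lowest barrier with the methoxycarbonyl member close behind. The forecaster thought that ethyl would be a marginally stronger donor than methyl, and it expected that the ethyl member would sit highest with the methyl member just below it.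

Let us turn to the calculation. For everything that comes now, the level is ωB97M-V/def2-TZVP//B3LYP-D3(BJ)/def2-SVP in the gas phase and the energies are given in electronic energy, unless something else is named; a barrier is counted from the separated molecules.

How high are the four barriers, then? The blind forecast that the barriers would rise in the order the acetyl member, the methoxycarbonyl member, the methyl member and the ethyl member stays open: the calculation does not settle it: in rising order of the barrier in electronic energy above the separated molecules at ωB97M-V/def2-TZVP//B3LYP-D3(BJ)/def2-SVP in the gas phase: the acetyl member, 8.7 kcal/mol, and the methoxycarbonyl member, 8.7 kcal/mol, and the methyl member, 9.4 kcal/mol, and the ethyl member, 9.5 kcal/mol, about the same. The whole field spans a range of 0.8 kcal/mol between the lowest and the highest value of the barrier in electronic energy above the separated molecules at ωB97M-V/def2-TZVP//B3LYP-D3(BJ)/def2-SVP in the gas phase in the series.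

You now hold the barriers, so keep the two drawn groups in view and ask about one other quantity at a time. What is the energy of the whole step, from the separate molecules to the ring? In rising order of the reaction energy in electronic energy between the separate, relaxed molecules of the two sides at ωB97M-V/def2-TZVP//B3LYP-D3(BJ)/def2-SVP in the gas phase: the acetyl member, -51.8 kcal/mol, and the methoxycarbonyl member, -51.6 kcal/mol, about the same; the ethyl member, -50.0 kcal/mol, and the methyl member, -50.0 kcal/mol, about the same.

Next come the bonds and the atoms. For this part, by bond order is meant the Wiberg bond order in the IAO basis, by charge the IAO charge, at B3LYP-D3(BJ)/def2-SVP.

How far have the two new bonds come at the saddle point? The transition state is early in all four members. Take the new bonds of each member in turn, beginning with ethyl: C6-C9 has covered 30% of the way to its product bond order at the transition state of the ethyl member, and S4-C1 has covered 18% of the way to its product bond order. Now the acetyl case: C6-C9 has covered 29% of the way to its product bond order at the transition state of the acetyl member, and S4-C1 has covered 17% of the way to its product bond order. Go on to the ester group: C6-C9 has covered 29% of the way to its product bond order at the transition state of the methoxycarbonyl member, and S4-C1 has covered 18% of the way to its product bond order. For the methyl case, C6-C9 has covered 29% of the way to its product bond order at the transition state of the methyl member, and S4-C1 has covered 18% of the way to its product bond order.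

And where does the charge sit? Compare member with member, and begin with the two outer atoms of the dipole. The ethyl structure has a charge of 0.12 e on C6 at the transition state of the ethyl member and a charge of -0.07 e on S4. The acetyl structure carries a charge of 0.11 e on C6 at the transition state of the acetyl member and a charge of -0.06 e on S4. The methoxycarbonyl structure shows a charge of 0.11 e on C6 at the transition state of the methoxycarbonyl member and a charge of -0.06 e on S4. The methyl structure holds a charge of 0.12 e on C6 at the transition state of the methyl member and a charge of -0.07 e on S4.

What about the two alkene carbons? Take one member from each drawn group. The ethyl structure has a charge of -0.37 e on C9 at the transition state of the ethyl member and a charge of 0.09 e on C1. The acetyl structure carries a charge of -0.37 e on C9 at the transition state of the acetyl member and a charge of 0.10 e on C1.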